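`CC(C)[C:6]1=[CH:7][S:3][C@H:2]1C`

Isopropyl group on C6, methyl group and one hydrogen on C2, one hydrogen on C7, and S3 linking C7 to C2: that is the step `CC(C)[C:6]1=[CH:7][S:3][C@H:2]1C>>CC(C)/[C:6]([CH:7]=[S:3])=[CH:2]\C` as drawn. The step drawn here, read from left to right, is a four-electron ring opening of a 2H-thiete. The reactant is a four-membered ring of three carbons and one sulfur, with one carbon-carbon double bond. In it C6 is double-bonded to C7, and C2 is a stereocentre bonded to S3 and C6. The product is an open chain: a thioaldehyde whose carbon, C7, carries a hydrogen, is double-bonded to S3 and is attached to C6, which is double-bonded to C2. S3-C2 breaks. S3-C7 rises to a double bond. C6-C2 rises to a double bond. C7-C6 drops to a single bond. In the product, as drawn, the methyl group on C2 and the isopropyl group on C6 stand on the same side of the C6-C2 double bond, and the stereocentre is gone. The comparison is of electronic energies in the gas phase; the geometries come from B3LYP-D3(BJ)/def2-SVP and stay the same at both levels; each reaction energy is taken between the reactant and the product, each at its lowest located minimum. At M06-2X/def2-TZVP this step's reaction energy is -2.1 kcal/mol; at ωB97M-V/def2-TZVP it is -1.1 kcal/mol: a shift of +1.0 kcal/mol. In this class, with 106 steps counted, shifts run from +0.6 kcal/mol to +2.1 kcal/mol in eight cases of ten, with a median of +1.4 kcal/mol; this step, one of those counted, lies inside that span. For a further step of this class, the reaction energy at ωB97M-V/def2-TZVP is estimated as the one at M06-2X/def2-TZVP plus 1.4 kcal/mol, with a margin of 0.8 kcal/mol, that span's farthest reach from its median; it is the shift's spread that the margin measures: how near either level comes to the true value is another matter; a margin of more than half the median (0.8 kcal/mol on 1.4 kcal/mol) leaves the sign of the shift settled in eight cases of ten and its size open between +0.6 kcal/mol and +2.1 kcal/mol: what carries over is which way, not how far. On this step: -2.1 kcal/mol plus 1.4 kcal/mol gives -0.7 kcal/mol; the value computed at ωB97M-V/def2-TZVP is -1.1 kcal/mol; the two values lie 0.4 kcal/mol apart, inside the margin; without the median shift the two values lie 1.0 kcal/mol apart.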